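`CO[C:1](=O)[C@@:2]1(C)[CH:3]=[CH:6][C:7](c2cc(F)cc(F)c2)=[CH:5]1>>CO[C:1](=O)[C@H:5]1[C:2](C)=[CH:3][CH:6]=[C:7]1c1cc(F)cc(F)c1`

`CO[C:1](=O)[C@:2]1(C)[CH:3]=[CH:6][C:7](c2ccco2)=[CH:5]1>>CO[C:1](=O)[C@@H:5]1[C:2](C)=[CH:3][CH:6]=[C:7]1c1ccco1`

The two reactions shown share their class: either one, taken from left to right as drawn, is a [1,5]-sigmatropic shift of an acyl group around a cyclopentadiene ring.

The group on C7 is what separates the two reactions: a 3,5-difluorophenyl ring in the 3,5-difluorophenyl member, a 2-furyl ring in the 2-furyl member. Each left-hand side is a five-membered carbon ring, C2, C3, C6, C7 and C5, with double bonds at C6-C3 and C5-C7. C2 is its one saturated ring carbon and carries a methyl group and a methyl ester, attached through the ester's carbonyl carbon C1. Each right-hand side is a five-membered ring of the same carbons, with the methyl ester on C5, which also bears a hydrogen, and the methyl group on C2. In both members the right-hand side has the new bond C1-C5, and C1-C2 is lost. C2-C3 rises to a double bond, and C7-C6 rises to a double bond. C5-C7 drops to a single bond, and C6-C3 drops to a single bond. On the left-hand side the changed group sits on C7, a ring carbon with a double bond to C5 and a single bond to C6. That carbon is no end of C1-C5 or C1-C2, and it is the direct neighbour of C5, an end of the new bond. On the right-hand side the group sits on C7 again, next to C5, which holds the ester, and two ring bonds from C2 by way of C5.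

The level B3LYP-D3(BJ)/def2-SVP and the gas phase are common to the four reaction energies; lower means further towards the negative; at 1.0 kcal/mol or less apart, two reaction energies are too close to call; both reaction energies are defined alike: the difference between the reactant and the product, each at its lowest located minimum, with the left-hand side subtracted; the same structures, optimised at B3LYP-D3(BJ)/def2-SVP, are used for both kinds of energy, and the harmonic frequencies come from that level; the conditions behind a free energy are an ideal gas at 1 atm for each molecule, and 298.15 K.

For the reaction energy in electronic energy the calculation returns -6.8 kcal/mol for the 3,5-difluorophenyl member and -6.9 kcal/mol for the 2-furyl member, 0.1 kcal/mol from each other: no lower member is named.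

The 3,5-difluorophenyl member's reaction energy in free energy amounts to -5.3 kcal/mol, the 2-furyl member's to -6.5 kcal/mol; the two differ by 1.2 kcal/mol, with the 2-furyl member the lower.

Subtracting the 3,5-difluorophenyl member's reaction energy from the 2-furyl member's gives the energy of a formal exchange: the 2-furyl member's reaction forwards, the 3,5-difluorophenyl member's backwards.

As the kind of energy changes, the 3,5-difluorophenyl member's reaction energy shifts by +1.5 kcal/mol, the 2-furyl member's by +0.4 kcal/mol; that takes the difference from -0.1 kcal/mol to -1.2 kcal/mol: a change of 1.1 kcal/mol.

From 121 reactions of this class 126 pairs were formed and counted: 0.4 kcal/mol is the median size of a difference's change, 0.8 kcal/mol that of a reaction energy's shift; in eight pairs out of ten the change is 1.1 kcal/mol or less; for the 60 pairs that can be ranked in electronic energy, the ranking in free energy is the same in 49, reversed in none and too close to call in 11; the pairs counted for the class include this pair.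

For one more pair from the class, take the difference as it stands in electronic energy and use that value in free energy: eight pairs out of ten stay within 1.1 kcal/mol; in 49 of the 60 ranked pairs the lower member stays the same; single reaction energies are shifted at least twice as much, 0.8 kcal/mol against 0.4 kcal/mol in the median; the accuracy of the harmonic treatment is not what these counts test.

The rule, applied to this pair, misses by 1.1 kcal/mol, within the 1.1 kcal/mol allowed; and a ranking is possible in free energy (the 2-furyl member lower) but not in electronic energy.

How often such an estimate holds was counted on some computed cases of the class; for further cases it may hold less often.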